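`C[CH3:5].O=[C:3](O)[OH:6]`

You have four bonds to account for, C5-C3, H5-O6, C5-H5 and C3-O6, and here they are in the reaction as drawn: `C[CH3:5].O=[C:3](O)[OH:6]>>C[CH2:5][C:3](=O)O.[OH2:6]`. The steps of one class all share one pattern of changing bonds between the same elements; in this step a carbon-carbon bond forms, a hydrogen-oxygen bond forms, a carbon-hydrogen bond breaks and a carbon-oxygen bond breaks; the members are steps that start from two molecules, taken from a public data set and computed anew. In the steps of one class the same bonds change and the same ones share an atom; the members have at most 10 non-hydrogen atoms. What are the two molecules on the left? They are ethane and carbonic acid. Take ethane: C5 is one of its two carbons, and it bears a methyl group and three hydrogens, one of them H5. Now take carbonic acid: its one carbon, C3, carries three oxygens, namely a doubly bonded oxygen, an unlabelled hydroxyl group, and O6, the oxygen of a second hydroxyl group. What has to happen at C5? C5-H5 breaks, and C5-C3 forms in its place. And at C3? C3-O6 breaks, which takes the hydroxyl group of O6 off that carbon, and H5-O6 forms on the freed oxygen. What do you get on the right? You get propanoic acid, in which the new C5-C3 bond joins a carboxyl group, built around C3, to C5, now a methylene carbon bearing the methyl group and two hydrogens. You also get water, in which O6 bears the former H5 and the hydrogen it already had. Where do the reacting atoms meet? At the saddle point C5, C3, O6 and H5 form a ring of four atoms. Barriers from the separated molecules, in electronic energy, in the gas phase, on geometries optimised at B3LYP-D3(BJ)/def2-SVP. The barrier of this step: 85.5 kcal/mol at B3LYP/def2-SVP; 81.0 kcal/mol at B3LYP-D3(BJ)/def2-SVP; the move, -4.5 kcal/mol. In its class, 72 steps computed alike, the same change comes to -5.5 kcal/mol in the median and to between -7.0 kcal/mol and -4.1 kcal/mol in eight of ten: this step lies inside that span. The barrier at B3LYP-D3(BJ)/def2-SVP of a next step computed alike is estimated by its barrier at B3LYP/def2-SVP with the class's median added, give or take 1.5 kcal/mol: it held in eight of ten or more of these steps. Left as it stands, this step's 85.5 kcal/mol at B3LYP/def2-SVP lies 4.5 kcal/mol from its barrier at B3LYP-D3(BJ)/def2-SVP; with the median added the sum reads 80.0 kcal/mol and misses by 1.0 kcal/mol: within the allowance. This step is one of the 72 steps counted.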